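`C[CH:5](C)[NH:4][CH2:1]O`

I start with the ring. At the saddle point the reacting atoms H5, C5, N4, C1 and H1 form a ring of five atoms. Let me see where that ring comes from.

The reactant is `C[CH:5](C)[NH:4][CH2:1]O`. N4 sits in the middle. On one side it carries C5, which holds two methyl groups and H5. On the other side it carries C1, which holds the hydroxyl group and H1. Two carbons flank one nitrogen, and each carbon has a hydrogen to give.

Now the products: `C[C-:5](C)/[NH+:4]=[CH:1]/O` and `[H][H]`. I read the changes off the drawings. C5-H5 breaks. C1-H1 breaks. H5-H1 forms, and the two hydrogens leave as one molecule. C1-N4 rises to a double bond. In the drawn product C5 bears a formal negative charge and N4 a formal positive one. That is the whole step: two bonds break, one bond forms.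

The saddle point and the minima on both sides were optimised at B3LYP-D3(BJ)/def2-SVP. The other levels are single points on those structures. Before any energy I fix the convention: unless something else is named, an energy here is an electronic energy at B3LYP-D3(BJ)/def2-SVP in the gas phase, and a barrier is counted from the minimum at the reactant end of the path.

What is open? How high is the barrier of this step? How does the number differ between these levels?

I take the shifts before the barriers themselves. For the M06-2X single points, going from B3LYP-D3(BJ)/def2-SVP to M06-2X/def2-TZVP//B3LYP-D3(BJ)/def2-SVP, in electronic energy in the gas phase, raises the barrier, counted from the minimum at the reactant end of the path, by 9.6 kcal/mol. For the ωB97M-V single points, going from B3LYP-D3(BJ)/def2-SVP to ωB97M-V/def2-TZVP//B3LYP-D3(BJ)/def2-SVP, in electronic energy in the gas phase, raises the barrier, counted from the minimum at the reactant end of the path, by 9.7 kcal/mol.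

Now the barriers, in the same order of levels. At the geometry's own level the calculation gives a 67.2 kcal/mol barrier in electronic energy above the minimum at the reactant end of the path at B3LYP-D3(BJ)/def2-SVP in the gas phase. Next comes a 76.8 kcal/mol barrier in electronic energy above the minimum at the reactant end of the path at M06-2X/def2-TZVP//B3LYP-D3(BJ)/def2-SVP in the gas phase. The third entry is a 77.0 kcal/mol barrier in electronic energy above the minimum at the reactant end of the path at ωB97M-V/def2-TZVP//B3LYP-D3(BJ)/def2-SVP in the gas phase.

What does the step cost between its two end minima? I take the reaction energies in the same order. The geometry's own level yields a reaction energy in electronic energy between the minima at the two ends of the path at B3LYP-D3(BJ)/def2-SVP in the gas phase that comes to 59.1 kcal/mol. Then I have a reaction energy in electronic energy between the minima at the two ends of the path at M06-2X/def2-TZVP//B3LYP-D3(BJ)/def2-SVP in the gas phase that comes to 65.8 kcal/mol. To close the list I note a reaction energy in electronic energy between the minima at the two ends of the path at ωB97M-V/def2-TZVP//B3LYP-D3(BJ)/def2-SVP in the gas phase that comes to 68.2 kcal/mol.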